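`C[C:8]1=[C:1](OC(F)(F)F)[CH2:2][O:5][S@:3](=O)[CH2:6]1`

I start with the ring in which the bonds change. Six atoms close it: C8, C1, C2, O5, S3, C6. The step as drawn is `C[C:8]1=[C:1](OC(F)(F)F)[CH2:2][O:5][S@:3](=O)[CH2:6]1>>C[C:8]([C:1](OC(F)(F)F)=[CH2:2])=[CH2:6].O=[S:3]=[O:5]`. As drawn, from left to right, this step is a retro-hetero-Diels-Alder loss of sulfur dioxide from a sultine to a diene. C8 carries a methyl group and C1 the trifluoromethoxy group. Two bonds break, C6-S3 and C2-O5. C6-C8 rises to a double bond. C1-C2 rises to a double bond. O5-S3 rises to a double bond. C8-C1 drops to a single bond. The transition state is exo, with a ring of six reacting atoms.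

How high is that saddle point? And which number do I call its barrier? I need a convention now. Here the level is ωB97M-V/def2-TZVP//B3LYP-D3(BJ)/def2-SVP in the gas phase, energies are told in electronic energy and a barrier is measured from the reactant at its lowest located minimum, save where something else is named. The calculation gives a 26.5 kcal/mol barrier at ωB97M-V/def2-TZVP//B3LYP-D3(BJ)/def2-SVP in the gas phase, in electronic energy, above the reactant at its lowest located minimum. I take that as my anchor.

Now the kind of energy. Going from electronic energy to electronic energy with zero-point energy at B3LYP-D3(BJ)/def2-SVP in the gas phase lowers the barrier, counted from the reactant at its lowest located minimum, by 2.1 kcal/mol. I write the barrier as a 24.4 kcal/mol barrier at ωB97M-V/def2-TZVP//B3LYP-D3(BJ)/def2-SVP in the gas phase, in electronic energy with zero-point energy, above the reactant at its lowest located minimum. I move on by one kind. Going from electronic energy to enthalpy at B3LYP-D3(BJ)/def2-SVP in the gas phase lowers the barrier, counted from the reactant at its lowest located minimum, by 1.9 kcal/mol. I note a 24.6 kcal/mol barrier at ωB97M-V/def2-TZVP//B3LYP-D3(BJ)/def2-SVP in the gas phase, in enthalpy, above the reactant at its lowest located minimum. I move on once more. Going from electronic energy to free energy (harmonic, 1 atm) at B3LYP-D3(BJ)/def2-SVP in the gas phase lowers the barrier, counted from the reactant at its lowest located minimum, by 2.5 kcal/mol. I record a 24.0 kcal/mol barrier at ωB97M-V/def2-TZVP//B3LYP-D3(BJ)/def2-SVP in the gas phase, in free energy (harmonic, 1 atm), above the reactant at its lowest located minimum. Then I treat the low modes. That step brings me to a 24.0 kcal/mol barrier at ωB97M-V/def2-TZVP//B3LYP-D3(BJ)/def2-SVP in the gas phase, in free energy (low modes after Grimme, 1 atm), above the reactant at its lowest located minimum. The standard state fixes the pressure or concentration at which each species enters a free energy. I switch the standard state and write a 24.0 kcal/mol barrier at ωB97M-V/def2-TZVP//B3LYP-D3(BJ)/def2-SVP in the gas phase, in free energy (harmonic, 1 M), above the reactant at its lowest located minimum. With the low modes treated as well, I have a 24.0 kcal/mol barrier at ωB97M-V/def2-TZVP//B3LYP-D3(BJ)/def2-SVP in the gas phase, in free energy (low modes after Grimme, 1 M), above the reactant at its lowest located minimum.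

From where do I count? This step starts from one molecule, `CC1=C(OC(F)(F)F)CO[S@](=O)C1`. So far I have counted from its lowest minimum. The minimum at the reactant end of the path is a starting point of its own. From there I read a 26.5 kcal/mol barrier at ωB97M-V/def2-TZVP//B3LYP-D3(BJ)/def2-SVP in the gas phase, in electronic energy, above the minimum at the reactant end of the path.

Where does the step lead? It ends at the diene `C=C(C)C(=C)OC(F)(F)F` and sulfur dioxide, `O=S=O`. I note an 8.8 kcal/mol reaction energy at B3LYP-D3(BJ)/def2-SVP in the gas phase, in electronic energy, between the minima at the two ends of the path. I close on a 5.7 kcal/mol reaction energy at ωB97M-V/def2-TZVP//B3LYP-D3(BJ)/def2-SVP in the gas phase, in electronic energy, between the minima at the two ends of the path.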